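A: Seeing `c1ccc(CCCNc2c[n:7]cc(n2)C(=O)N)cc1.c1(ccc(F)cc1)[CH2:3][Br:6]>>c1(c[n+:7]([CH2:3]c2ccc(F)cc2)cc(C(=O)N)n1)NCCCc1ccccc1.[Br-:6]`, the forecaster reasoned that two neutral partners would become a cation and an anion.

B: The drawing shows a substitution of halide by the ring nitrogen of a pyridine-type ring. What did it make of that separation of charge?

A: It reasoned that nothing would stabilise the separation, so the transition state should carry much of the ionic cost.

B: And the attacking atom?

A: The forecaster pictured the lone pair on the ring nitrogen N7 attacking the benzylic carbon C3 from the back, with bromide leaving. It judged N7 a poor nucleophile. It argued that the second ring nitrogen and the carboxamide group would withdraw electron density. The secondary amino group should offset part of this, and N7 should gain only modestly.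

B: Does the electrophile offer anything?

A: The forecaster thought the benzylic carbon would help, since the ring should stabilise a nearly planar carbon at the saddle point. It expected the para fluorine to change little. It also expected the departing bromide to find some electrostatic support from nearby hydrogens, and that should lower the barrier slightly.

B: Where did that leave the barrier and the two bonds?

A: The forecaster expected both partial bonds to be somewhat long, with the carbon-bromine bond strongly stretched. It expected the barrier to reflect the ionic cost and the poor nucleophile, eased by the benzylic carbon.

B: Now the calculation. What stands behind its numbers?

A: The source of structures and energies is OrbMol v2, a neural network potential. Gas-phase free energy (298 K, 1 atm, Grimme's treatment of low modes) is meant, measured from the partners' complex, unless said otherwise.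

B: What is the barrier?

A: The computation gives a 31.9 kcal/mol barrier, and the blind forecast of 24.0 kcal/mol for the barrier turned out 7.9 kcal/mol too low. The path began from one starting conformer.

B: How far have the two bonds changed at the saddle point?

A: The charges and the Wiberg bond orders are from GFN2-xTB. The saddle point carries an N7-C3 bond order of 0.40 at the saddle point beside a C3-Br6 bond order of 0.41.

B: And the distances, beginning with the bond to bromine?

A: The reactant side has C3-Br6 of length 1.96 Å at the path's reactant end. The transition state shows a C3-Br6 separation of 2.58 Å at the transition state, and the guess of 2.50 Å for C3-Br6 was 0.08 Å too short.

B: And the nitrogen side?

A: The product side has N7-C3 of length 1.50 Å at the product end of the path. The transition state has N7-C3 at 1.91 Å at the saddle point, and the guess of 2.05 Å for N7-C3 turned out 0.14 Å too long. The potential was built to copy ωB97M-V/def2-TZVPD.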